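Start with what sits around the reacting atoms in `COC(=O)CC(C)(C)[CH:6]=[O+:3][BH3-:7]>>COC(=O)CC(C)(C)[CH2:6][O:3][BH2:7]`. On the left, C6 carries one hydrogen and is bonded to a carbon bearing two methyl groups. A methylene links that carbon to the ester group. O3 is double-bonded to C6 and has a formal plus charge. B7, bonded to O3, has a formal minus charge and three hydrogens, one of them H7. On the right, the former H7 stands on C6, B7 keeps two hydrogens and the formal charges are gone. So H7-C6 forms, B7-H7 breaks and C6-O3 drops to a single bond.

The step drawn here, read from left to right, is a hydride shift from boron to carbon in the Lewis adduct of a borane and a carbonyl compound.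

What would you expect from the structures alone? The forecaster reasoned that the shift has to pass a tight transition state, so a barrier should remain. It also reasoned that the polarised carbonyl and the hydridic boron hydrogens should make the transfer easy. The forecaster argued that a weak dative bond and separated charges would give way to strong carbon-hydrogen and boron-oxygen bonds. That trade should release energy.

Now you need energies. What follows is electronic energy at ωB97M-V/def2-TZVP on geometries from B3LYP-D3(BJ)/def2-SVP in the gas phase wherever nothing else is named, with each barrier counted from the reactant at its lowest located minimum.

So how high is the climb? The calculation finds a barrier in electronic energy above the reactant at its lowest located minimum at ωB97M-V/def2-TZVP//B3LYP-D3(BJ)/def2-SVP in the gas phase that comes to 15.2 kcal/mol. The blind forecast of 13.0 kcal/mol for the barrier in electronic energy above the reactant at its lowest located minimum at ωB97M-V/def2-TZVP//B3LYP-D3(BJ)/def2-SVP in the gas phase came out 2.2 kcal/mol too low.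

From where do you count? Take the other starting point and you get a barrier in electronic energy above the minimum at the reactant end of the path at ωB97M-V/def2-TZVP//B3LYP-D3(BJ)/def2-SVP in the gas phase that comes to 15.2 kcal/mol.

What about the method? Keep the geometries and change the level: on the geometries optimised at B3LYP-D3(BJ)/def2-SVP, the saddle point's and those of the minima on both sides, the barrier in electronic energy above the reactant at its lowest located minimum in the gas phase comes to 16.4 kcal/mol at B3LYP-D3(BJ)/def2-SVP, 15.7 kcal/mol at M06-2X/6-31G(d), 15.2 kcal/mol at ωB97X-D/def2-TZVP and 15.2 kcal/mol at ωB97M-V/def2-TZVP. And against the geometry's own level? Set against B3LYP-D3(BJ)/def2-SVP, M06-2X/6-31G(d)//B3LYP-D3(BJ)/def2-SVP moves the barrier, counted from the reactant at its lowest located minimum, by 0.7 kcal/mol, which counts as about the same, both in electronic energy in the gas phase. In the same comparison, set against B3LYP-D3(BJ)/def2-SVP, ωB97X-D/def2-TZVP//B3LYP-D3(BJ)/def2-SVP lowers the barrier, counted from the reactant at its lowest located minimum, by 1.2 kcal/mol, both in electronic energy in the gas phase.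

Last, put a medium around the molecule. Look at one solvent through two continuum models: going from the gas phase to a conductor-like polarizable continuum model of toluene at B3LYP-D3(BJ)/def2-SVP, in electronic energy, raises the barrier, counted from the reactant at its lowest located minimum, by 1.9 kcal/mol, and going from the gas phase to the SMD (solvation model based on density) continuum model of toluene at B3LYP-D3(BJ)/def2-SVP, in electronic energy, raises the barrier, counted from the reactant at its lowest located minimum, by 2.1 kcal/mol. The second solvent gets the same two treatments: going from the gas phase to a conductor-like polarizable continuum model of acetonitrile at B3LYP-D3(BJ)/def2-SVP, in electronic energy, raises the barrier, counted from the reactant at its lowest located minimum, by 3.3 kcal/mol, and going from the gas phase to the SMD (solvation model based on density) continuum model of acetonitrile at B3LYP-D3(BJ)/def2-SVP, in electronic energy, raises the barrier, counted from the reactant at its lowest located minimum, by 4.1 kcal/mol.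

Where does the step lead? The step ends in a reaction energy of -37.0 kcal/mol in electronic energy between the minima at the two ends of the path at ωB97M-V/def2-TZVP//B3LYP-D3(BJ)/def2-SVP in the gas phase. The calculation also gives a reaction energy of -37.2 kcal/mol in electronic energy between the minima at the two ends of the path at B3LYP-D3(BJ)/def2-SVP in the gas phase. It holds as well a reaction energy of -37.4 kcal/mol in electronic energy between the separate, relaxed molecules of the two sides at ωB97M-V/def2-TZVP//B3LYP-D3(BJ)/def2-SVP in the gas phase. The blind forecast of -40.0 kcal/mol for the reaction energy in electronic energy between the separate, relaxed molecules of the two sides at ωB97M-V/def2-TZVP//B3LYP-D3(BJ)/def2-SVP in the gas phase came out 2.6 kcal/mol too low.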